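`Br[C:2]([CH:4]=[CH2:9])=[CH2:8].CC(C)(C)[C:3](c1ccccc1)=[S:6]`

The bonds to make are C9-C3 and C8-S6, and no bond has to be broken outright; the reaction as drawn is `Br[C:2]([CH:4]=[CH2:9])=[CH2:8].CC(C)(C)[C:3](c1ccccc1)=[S:6]>>CC(C)(C)[C@@:3]1(c2ccccc2)[CH2:9][CH:4]=[C:2](Br)[CH2:8][S:6]1`. The step drawn here, read from left to right, is a hetero-Diels-Alder reaction of a diene with a thiocarbonyl compound. The diene, `[CH2:9]=[CH:4][C:2](=[CH2:8])Br`, is a chain of four carbons with a methylene group at each end, C8 and C9. Its inner carbons are C2, which carries the bromine atom, and C4, which carries one hydrogen. The thiocarbonyl compound, `CC(C)(C)[C:3](=[S:6])c1ccccc1`, has a double bond between C3 and S6, and C3 carries a tert-butyl group and a phenyl group. The methylene end C9 joins the carbon C3, and the methylene end C8 joins the sulfur atom S6. On the diene side, C9-C4 drops to a single bond and C2-C8 drops to a single bond, while C4-C2 rises to a double bond. On the other side, C3-S6 drops to a single bond. At the saddle point the reacting atoms form a ring of six atoms, and the shape is exo, with phenyl as the reference group. The product, `CC(C)(C)[C@@:3]1(c2ccccc2)[CH2:9][CH:4]=[C:2](Br)[CH2:8][S:6]1`, has a new six-membered ring of five carbon atoms and one sulfur atom. In that ring C3 is a saturated carbon with four different groups, drawn as one mirror form, and C2 bears the bromine atom on the ring double bond. On geometries from B3LYP-D3(BJ)/def2-SVP throughout: electronic energies in the gas phase, with barriers from the separated molecules. The barrier of this step: 8.0 kcal/mol at B3LYP-D3(BJ)/def2-SVP; 14.9 kcal/mol at ωB97M-V/def2-TZVP; the move, +6.9 kcal/mol. Computed alike, 148 steps of its class show a median move of +6.1 kcal/mol; between +3.9 kcal/mol and +7.2 kcal/mol fall eight of ten moves: this step lies inside that span. For a next step computed alike expect the barrier at ωB97M-V/def2-TZVP within 2.2 kcal/mol of its barrier at B3LYP-D3(BJ)/def2-SVP plus the class's median: eight of ten or more of the steps counted came within the allowance. Taken as it is, this step's barrier at B3LYP-D3(BJ)/def2-SVP misses the one at ωB97M-V/def2-TZVP by 6.9 kcal/mol; with the median added the sum reads 14.1 kcal/mol and misses by 0.8 kcal/mol: within the allowance. This step is itself among the 148 steps counted.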